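The bonds to be made and broken can be read from the drawing `N#CC/[CH:3]=[CH:1]\[CH2:8][SiH3:5]>>N#CC[C@@H:3]([CH:1]=[CH2:8])[SiH3:5]`: Si5-C3 forms and Si5-C8 breaks. The silyl group moves from C8 to C3, the two ends of the three-carbon unit C8, C1, C3. In the same step, C8-C1 rises to a double bond and C1-C3 drops to a single bond. The step drawn here, read from left to right, is a 1,3-silyl shift of an allylsilane.

The saddle point and the minima on both sides were optimised at B3LYP-D3(BJ)/def2-SVP in the gas phase, and every other level discussed in this case is a single point on those geometries. Two questions are open for this one saddle point. How far does the barrier differ from level to level, and what is the reaction energy at each of them? The level is B3LYP-D3(BJ)/def2-SVP in the gas phase, the energies are given in electronic energy and a barrier is counted from the reactant at its lowest located minimum, unless something else is named.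

The basis set is the first thing to vary. With one other basis set, set against B3LYP-D3(BJ)/def2-SVP, B3LYP-D3(BJ)/6-31G(d)//B3LYP-D3(BJ)/def2-SVP moves the barrier, counted from the reactant at its lowest located minimum, by 0.4 kcal/mol: the two values count as about the same; both barriers are in electronic energy in the gas phase. With a second one, set against B3LYP-D3(BJ)/def2-SVP, B3LYP-D3(BJ)/def2-TZVP//B3LYP-D3(BJ)/def2-SVP lowers the barrier, counted from the reactant at its lowest located minimum, by 1.6 kcal/mol; both barriers are in electronic energy in the gas phase. With another functional on the original basis set, set against B3LYP-D3(BJ)/def2-SVP, PBE0-D3(BJ)/def2-SVP//B3LYP-D3(BJ)/def2-SVP lowers the barrier, counted from the reactant at its lowest located minimum, by 2.6 kcal/mol; both barriers are in electronic energy in the gas phase. Where functional and basis set are both exchanged, set against B3LYP-D3(BJ)/def2-SVP, M06-2X/6-311+G(d,p)//B3LYP-D3(BJ)/def2-SVP lowers the barrier, counted from the reactant at its lowest located minimum, by 2.1 kcal/mol; both barriers are in electronic energy in the gas phase.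

The barriers themselves come in the same order, headed by the level of the optimisation. The saddle point carries a barrier that comes to 51.1 kcal/mol above the reactant at its lowest located minimum, in electronic energy at B3LYP-D3(BJ)/def2-SVP in the gas phase. The first single point assigns it a barrier that comes to 50.7 kcal/mol above the reactant at its lowest located minimum, in electronic energy at B3LYP-D3(BJ)/6-31G(d)//B3LYP-D3(BJ)/def2-SVP in the gas phase. The second one assigns it a barrier that comes to 49.5 kcal/mol above the reactant at its lowest located minimum, in electronic energy at B3LYP-D3(BJ)/def2-TZVP//B3LYP-D3(BJ)/def2-SVP in the gas phase. Exchange of the functional brings a barrier that comes to 48.5 kcal/mol above the reactant at its lowest located minimum, in electronic energy at PBE0-D3(BJ)/def2-SVP//B3LYP-D3(BJ)/def2-SVP in the gas phase. Exchange of functional and basis set brings a barrier that comes to 49.0 kcal/mol above the reactant at its lowest located minimum, in electronic energy at M06-2X/6-311+G(d,p)//B3LYP-D3(BJ)/def2-SVP in the gas phase.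

The second question concerns the two end points of the step, and the order of levels stays as it was. The optimisation level returns a reaction energy that comes to 2.4 kcal/mol between the reactant and the product, each at its lowest located minimum, in electronic energy at B3LYP-D3(BJ)/def2-SVP in the gas phase. The first single point returns a reaction energy that comes to 2.1 kcal/mol between the reactant and the product, each at its lowest located minimum, in electronic energy at B3LYP-D3(BJ)/6-31G(d)//B3LYP-D3(BJ)/def2-SVP in the gas phase. The next one returns a reaction energy that comes to 2.2 kcal/mol between the reactant and the product, each at its lowest located minimum, in electronic energy at B3LYP-D3(BJ)/def2-TZVP//B3LYP-D3(BJ)/def2-SVP in the gas phase. Exchange of the functional brings a reaction energy that comes to 2.7 kcal/mol between the reactant and the product, each at its lowest located minimum, in electronic energy at PBE0-D3(BJ)/def2-SVP//B3LYP-D3(BJ)/def2-SVP in the gas phase. The last single point brings a reaction energy that comes to 1.5 kcal/mol between the reactant and the product, each at its lowest located minimum, in electronic energy at M06-2X/6-311+G(d,p)//B3LYP-D3(BJ)/def2-SVP in the gas phase.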